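Two groups sit on the reacting atoms of `CCOc1ccccc1-[n:6]1[n:5][n:7][c:1](C)[n:8]1>>CCOc1ccccc1[N-:6][N+:8]#[C:1]C.[N:5]#[N:7]`: an aryl ring on N6 and a methyl group on C1. As drawn, from left to right, this step is a loss of dinitrogen from a 2-substituted tetrazole to a nitrile imine. The aryl ring is a benzene ring with an ethoxy group on the carbon ortho to the one bonded to N6. The reactant, `CCOc1ccccc1-[n:6]1[n:5][n:7][c:1](C)[n:8]1`, has a five-membered ring of four nitrogen atoms and one carbon atom, linked in the sequence N6, N5, N7, C1, N8, with N8 bonded to N6. Neither N6 nor C1 carries a hydrogen atom, and the reactant is drawn with no formal charges. On the product side, C1-N7 breaks and N6-N5 is lost. N5 and N7 make up the product `N#N`, a neutral diatomic molecule with a triple bond between its two atoms. The other product, `C[C:1]#[N+:8][N-:6]c1ccccc1OCC`, is an open chain of N6, N8 and C1. In this chain N6 carries the aryl ring and a formal negative charge, N8 carries a formal positive charge, and C1 carries the methyl group. N8 and C1 are drawn with a triple bond between them. The two formal charges cancel, and this product is neutral overall. No pair of atoms is newly bonded on the product side. One set of geometries, optimised at B3LYP-D3(BJ)/def2-SVP, serves both levels; the energies are electronic, in the gas phase; by reaction energy is meant the difference between the separate, relaxed molecules of the two sides. The reaction energy of this step is 18.5 kcal/mol at B3LYP/def2-SVP, 21.1 kcal/mol at B3LYP-D3(BJ)/def2-SVP; that is a shift of +2.6 kcal/mol. Among the 274 steps counted for this class, the median shift is +3.6 kcal/mol, with eight of ten between +2.9 kcal/mol and +4.3 kcal/mol; among those counted, this step lies under that span. On a further step of the class, its reaction energy at B3LYP/def2-SVP plus 3.6 kcal/mol stands for the one at B3LYP-D3(BJ)/def2-SVP, usually to within 0.7 kcal/mol, as far as that span reaches from the median; the margin is on the shift between the two levels alone, not on how accurate either level is. For this step the rule yields 18.5 kcal/mol plus 3.6 kcal/mol, that is 22.1 kcal/mol; at B3LYP-D3(BJ)/def2-SVP the calculation gives 21.1 kcal/mol; the difference, 1.0 kcal/mol, is outside the margin.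

How often such an estimate holds was counted on some computed cases of the class; for further cases it may hold less often.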